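I read a result like this the way I read a scheme, drawing first: `Fc1cc(F)cc(CC[S@H+:8][SiH2-:9])c1>>Fc1cc(F)cc(CC[S:8][SiH3:9])c1`. On the left, S8 carries three things: H8, Si9 and a two-carbon chain leading to a benzene ring, which has two fluorine atoms, both meta to the chain. S8 is drawn with a formal plus charge and Si9 with a formal minus charge, and Si9 holds two hydrogens of its own. On the right both formal charges are gone, Si9 holds three hydrogens and S8 holds none. The chain and the ring are drawn alike on both sides.

As drawn, from left to right, this step is a shift of a hydrogen from sulfur to silicon in the Lewis adduct of a silylene with a single thiol molecule, the second half of the insertion into the S-H bond, computed in the gas phase.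

The bookkeeping is short: Si9-H8 forms and S8-H8 breaks. S8 and Si9 are bonded to each other, so H8 moves between two neighbours. That leaves plain questions. Where does the hydrogen sit at the top of the pass, and is it closer to one atom than the other? How far has each bond changed by then? Which way does charge run? What does the step cost, and where does it end?

Take the distances. The drawing on the left corresponds to S8-H8 measuring 1.36 Å at the reactant end of the path. With the hydrogen in transit, the calculation shows lengths of 1.64 Å for Si9-H8 and 1.66 Å for S8-H8 at the transition state. Then comes Si9-H8 measuring 1.49 Å at the product end of the path.

Now to the bonds themselves. By bond order is meant the Wiberg bond order in the IAO basis, by charge the IAO charge, at B3LYP-D3(BJ)/def2-SVP. Si9-H8 has made 60% of its change in bond order at the transition state, and S8-H8 has made 61% of its change in bond order. S8-H8 and Si9-H8 are about equally far along at the transition state, with a synchronicity of 1.00 at the transition state. The link between the two heavy atoms deserves a look as well, and the computed structure has an Si9-S8 bond order of 0.77 at the transition state. Where does the top of the pass lie between reactant and product? The transition state is late, and the path runs in one stage.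

Now the charge. The calculation starts from Si9 with a charge of -0.05 e at the reactant end of the path, S8 with a charge of 0.20 e and H8 with a charge of 0.09 e. The same three atoms then show Si9 with a charge of 0.19 e at the transition state, S8 with a charge of -0.05 e and H8 with a charge of 0.06 e.

Last comes the cost, which is what a synthetic chemist looks for. Here the level is ωB97X-D/def2-TZVP//B3LYP-D3(BJ)/def2-SVP in the gas phase, energies are told in electronic energy and a barrier is measured from the reactant at its lowest located minimum, save where something else is named. The step has to pass a barrier that comes to 20.2 kcal/mol in electronic energy above the reactant at its lowest located minimum at ωB97X-D/def2-TZVP//B3LYP-D3(BJ)/def2-SVP in the gas phase. It closes with a reaction energy of -45.8 kcal/mol in electronic energy between the reactant and the product, each at its lowest located minimum at ωB97X-D/def2-TZVP//B3LYP-D3(BJ)/def2-SVP in the gas phase.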